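`C[c:3]1[n:8][cH:10][cH:2][n:9][n:6]1.C/[CH:7]=[CH:1]/C=O>>C[C@@:3]12[N:8]=[CH:10][C@@H:2]([N:9]=[N:6]1)[C@H:7](C)[C@H:1]2C=O`

`C[c:3]1[n:8][cH:10][cH:2][n:9][n:6]1.CC/[CH:1]=[CH:7]/C>>CC[C@H:1]1[C@:3]2(C)[N:8]=[CH:10][C@@H:2]([N:9]=[N:6]2)[C@@H:7]1C`

Taken from left to right as drawn, each of the two reactions is a Diels-Alder reaction of an azine with an alkene or allene.

The formyl member and the ethyl member have the same azine on the left-hand side, a ring running C3, N8, C10, C2, N9, N6, with a methyl group on C3. Its partner in each case is an open-chain alkene with the double bond C1-C7 and a methyl group on C7. The right-hand side of each reaction holds one bridged bicyclic molecule with C3 and C2 as bridgeheads, linked through N6 and N9, through N8 and C10, and through C1 and C7. The right-hand side has two bonds that the left-hand side has not: C3-C1 and C2-C7. No pair of atoms bonded on the left-hand side comes apart. C1-C7 drops to a single bond, as do C3-N6, C3-N8, N9-C2 and C10-C2 in the ring, and N6-N9 and N8-C10 each rise to a double bond. The one group that is changed stands on C1: a formyl group in the formyl member, an ethyl group in the ethyl member. On each side of the reaction, that group sits directly on an atom whose bonds change.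

What is compared throughout is the electronic reaction energy in the gas phase; two reaction energies within 1.0 kcal/mol of each other are too close to call; otherwise the more negative one is named as the lower; either member's reaction energy is a difference between the separate, relaxed molecules of the two sides: right-hand side less left-hand side; structures are not part of the comparison: reactants and products are those optimised at B3LYP-D3(BJ)/def2-SVP for both levels.

Taken at M06-2X/def2-TZVP, the reaction energy is -9.5 kcal/mol in the formyl member's case and -15.0 kcal/mol in the ethyl member's: the ethyl member is lower in reaction energy by 5.5 kcal/mol.

The reaction energies at ωB97M-V/def2-TZVP are -12.8 kcal/mol (the formyl member) and -18.0 kcal/mol (the ethyl member); the ethyl member's reaction energy is the lower of the two, by 5.2 kcal/mol.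

Subtracting the formyl member's reaction energy from the ethyl member's gives the energy of a formal exchange: the ethyl member's reaction forwards, the formyl member's backwards.

Between M06-2X/def2-TZVP and ωB97M-V/def2-TZVP the shifts in reaction energy are -3.3 kcal/mol for the formyl member, -3.0 kcal/mol for the ethyl member; the difference between the two changes by 0.3 kcal/mol, from -5.5 kcal/mol to -5.2 kcal/mol.

The count for this class covers 319 pairs built from 277 reactions: this change of level shifts a reaction energy by 2.9 kcal/mol and the difference within a pair by 0.3 kcal/mol, median sizes; in eight pairs out of ten the difference changes by at most 0.7 kcal/mol; ranking is possible at M06-2X/def2-TZVP for 234 pairs: at ωB97M-V/def2-TZVP the ranking comes out the same in 206, opposite in none, too close to call in 28; the pairs counted for the class include this pair.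

For one more pair from the class, carry the difference at M06-2X/def2-TZVP over unchanged; eight times out of ten the difference at ωB97M-V/def2-TZVP lies within 0.7 kcal/mol of that; the lower member stays the lower in 206 of 234 pairs that can be ranked; a difference changes by 0.3 kcal/mol in the median, a reaction energy on its own shifts by 2.9 kcal/mol: at least twice as much; the 0.7 kcal/mol reflects how the differences scatter, not how accurate either level is.

Carried over unchanged, this pair's difference would be off by 0.3 kcal/mol, within the 0.7 kcal/mol allowed; at M06-2X/def2-TZVP as at ωB97M-V/def2-TZVP, the lower reaction energy belongs to the ethyl member.

How often such an estimate holds was counted on some computed cases of the class; for further cases it may hold less often.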